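Student: How high is the barrier for splitting this five-membered ring into an ynol and a three-membered ring, and what does the transition state look like?

Tutor: Let me begin with somebody who saw only the drawings. The forecaster thought on first sight that this fragmentation should be very costly. Here is what was on the page. The reactant is `C[c:4]1[c:9](O)[nH:7][nH][c:8]1=O`, a ring of five atoms holding two neighbouring nitrogens, the carbonyl carbon C8, the methyl-bearing carbon C4 and the hydroxyl-bearing carbon C9. The products are `C[C:4]#[C:9]O` and `O=[C:8]1N[NH:7]1`. To get there, C8-C4 breaks and N7-C9 breaks, while N7-C8 forms as a new bond and closes a ring of three atoms. The four reacting atoms N7, C8, C4 and C9 make up a ring of four atoms at the transition state.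

The forecaster reasoned that the reactant should be well stabilised by delocalisation around its ring. It reasoned that two strong bonds would have to be cut for the return of one new bond in a small ring and a triple bond that would get little help from its hydroxyl group. The products were therefore expected to lie very high above the reactant. The forecaster inferred that the transition state should look like the products, with both breaking bonds stretched a long way. On the two lengths, the forecaster expected C8-C4 to be the more stretched of the pair, since the carbon fragment would have to turn away while the nitrogen would swing toward C8. The forecaster concluded that the barrier would be very high.

Now to the calculation, geometry before energy. At the reactant end it places C8-C4 at 1.47 Å at the reactant end of the path and N7-C9 at 1.40 Å. The saddle point it locates has lengths of 1.52 Å for N7-C8 and 1.68 Å for C8-C4 and 2.27 Å for N7-C9 at the transition state. The vibration that carries the molecule over the top has a single imaginary frequency of 398i cm-1, and within that motion N7-C9 makes up 71% of the stretching of the three forming and breaking bonds in the imaginary mode.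

How much of each bond is left there? A word on the measures: the charges are IAO charges and the bond orders are of Wiberg's kind, in the IAO basis, at B3LYP-D3(BJ)/def2-SVP. By these measures the bond order of N7-C9 at the transition state, 0.17, is smaller than that of C8-C4, 0.64. The new bond shows an N7-C8 bond order of 0.77 at the transition state, and the carbon pair that leaves as the ynol shows a C9-C4 bond order of 2.05. As for the sequence, along the path C8-C4 lags behind N7-C9, and along the path N7-C8 changes before C8-C4. Over the whole set, on average the three forming and breaking bonds stand at 68% of their change in bond order at the transition state. On the shape of the route, along the path the bonds change in one stage.

Then the energies, with their convention stated once: barriers are counted from the minimum at the reactant end of the path; unless something else is named they are given in electronic energy, in the gas phase, at ωB97M-V/def2-TZVP//B3LYP-D3(BJ)/def2-SVP. For the products the calculation gives a reaction energy of 85.8 kcal/mol in electronic energy between the minima at the two ends of the path at ωB97M-V/def2-TZVP//B3LYP-D3(BJ)/def2-SVP in the gas phase. For the climb it gives a barrier of 123.3 kcal/mol in electronic energy above the minimum at the reactant end of the path at ωB97M-V/def2-TZVP//B3LYP-D3(BJ)/def2-SVP in the gas phase.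

That leaves the guesses, one at a time. On the placement of the saddle point, the blind forecast that the transition state would be late holds: this is a late transition state. On the carbon-carbon bond, the blind forecast of 2.25 Å for C8-C4 at the transition state came out 0.57 Å too long. On the carbon-nitrogen bond, the forecast of 2.05 Å for N7-C9 came out 0.22 Å too short. On the height, the blind forecast of 92.0 kcal/mol for the barrier in electronic energy above the minimum at the reactant end of the path at ωB97M-V/def2-TZVP//B3LYP-D3(BJ)/def2-SVP in the gas phase came out 31.3 kcal/mol too low.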